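Both paths start from one pair of molecules, the azide `N#CC[N:8]=[N+:9]=[N-:5]` and the alkene `C/[CH:4]=[CH:2]/C1CCCC1`. The azide carries a cyanomethyl group on N8, with N9 in the middle of the chain and N5 at its open end. In the alkene, C4 bears the methyl group and C2 bears the cyclopentyl ring. Whichever way the partners meet, the two end nitrogens add across the carbon-carbon double bond, two new bonds form, and the product holds a ring of five atoms, three nitrogens and two carbons. In both products, C4-C2 drops to a single bond, and so does N8-N9.

The fork lies in which nitrogen goes to which carbon. Path 1 is drawn as `N#CC[N:8]=[N+:9]=[N-:5].C/[CH:4]=[CH:2]/C1CCCC1>>C[C@@H:4]1[N:8](CC#N)[N:9]=[N:5][C@H:2]1C1CCCC1`: here N8-C4 and N5-C2 are the new bonds. Path 2 is drawn as `N#CC[N:8]=[N+:9]=[N-:5].C/[CH:4]=[CH:2]/C1CCCC1>>C[C@H:4]1[N:5]=[N:9][N:8](CC#N)[C@@H:2]1C1CCCC1`: here the new bonds are N8-C2 and N5-C4. The ring nitrogen that bears the cyanomethyl group therefore stands next to the methyl carbon in the product of path 1 and next to the cyclopentyl carbon in the product of path 2. Three questions are open. What lengths do the new bonds have at each transition state? How high is each barrier? And what, at those two transition states, distinguishes one path from the other?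

The charges are IAO charges and the bond orders are of Wiberg's kind, in the IAO basis, at B3LYP-D3(BJ)/def2-SVP. As to the position of the saddle points along the paths, the transition state is early in both paths. On path 1 the reacting atoms form a ring of five atoms, and N5-C2 at the transition state of path 1, 2.15 Å, is shorter than N8-C4, 2.22 Å. Path 2 has a ring of five reacting atoms as well, and there N8-C2 at the transition state of path 2, 2.24 Å, is longer than N5-C4, 2.13 Å.

Now the energies. Energies are given in electronic energy at ωB97M-V/def2-TZVP//B3LYP-D3(BJ)/def2-SVP in the gas phase and a barrier is counted from the separated molecules, unless something else is named. For the two barriers, the barrier in electronic energy above the separated molecules at ωB97M-V/def2-TZVP//B3LYP-D3(BJ)/def2-SVP in the gas phase on path 1, 18.9 kcal/mol, and that on path 2, 18.5 kcal/mol, are about the same. Set side by side, the barrier in electronic energy above the separated molecules at ωB97M-V/def2-TZVP//B3LYP-D3(BJ)/def2-SVP in the gas phase of path 2 and that of path 1 lie 0.4 kcal/mol apart, which counts as about the same. On the verdict, path 2 and path 1 lie too close to name a winner.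

What of the charges at these two saddle points? The atoms to look at are the two alkene carbons and the two end nitrogens. Path 1 has -0.07 e on C4 at the transition state of path 1 and -0.13 e on C2. Path 2 has -0.07 e on C2 at the transition state of path 2 and -0.13 e on C4. For the nitrogens, the two paths are about the same in the charge on N8 and the charge on N5, all at the transition state.

The paths end in two different rings, `C[C@H]1[C@H](C2CCCC2)N=NN1CC#N` and `C[C@H]1N=NN(CC#N)[C@@H]1C1CCCC1`. How do these two products compare in energy? For the pair, the reaction energy in electronic energy between the separate, relaxed molecules of the two sides at ωB97M-V/def2-TZVP//B3LYP-D3(BJ)/def2-SVP in the gas phase on path 1, -36.3 kcal/mol, and that on path 2, -35.7 kcal/mol, are about the same. A second pair of barriers stands beside the first for the reader to weigh: the barrier in electronic energy above the separated molecules at B3LYP-D3(BJ)/def2-SVP in the gas phase on path 1, 12.2 kcal/mol, and that on path 2, 11.3 kcal/mol, are about the same.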